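Start with what sits on the reacting atoms in `C/[N:8]=[N+:2](\C)[N-:6]C(=O)C(F)(F)F.C[C:5]#[CH:9]>>C[N:8]1[N:2](C)[N:6](C(=O)C(F)(F)F)[C:5](C)=[CH:9]1`. The step drawn here, read from left to right, is a 1,3-dipolar cycloaddition of an azimine to an alkyne.

The azimine is an open chain of three nitrogens: N8, N2 and N6. N8 is the end that carries a methyl group, and a double bond joins it to N2. N2, the middle nitrogen, carries the second methyl group and the formal positive charge. N6, at the other end, carries the formal negative charge and a trifluoroacetyl group: a carbonyl carbon bonded to N6, with a trifluoromethyl group on that carbonyl carbon. So the two chain ends differ as drawn, with methyl on one and acyl on the other.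

The partner is propyne. Its triple bond joins C5, which carries a methyl group, to C9, which carries one hydrogen. The two alkyne ends differ as well.

Two bonds form, N8-C9 and N6-C5: the methyl-bearing end of the chain bonds to the hydrogen-bearing alkyne carbon, and the acylated end bonds to the methyl-bearing alkyne carbon. No bond breaks. N8-N2 drops to a single bond, and C9-C5 drops to a double bond. N2-N6 is drawn as a single bond on both sides of the arrow. At the saddle point the reacting atoms form a ring of five atoms.

The product is a five-membered ring of three nitrogens and two carbons, free of formal charges, and C9-C5 is its one double bond.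

Barriers from the separated molecules, in electronic energy, in the gas phase, on geometries optimised at B3LYP-D3(BJ)/def2-SVP. +6.0 kcal/mol: by so much this step's barrier moves from B3LYP-D3(BJ)/def2-SVP, 6.0 kcal/mol, to B3LYP-D3(BJ)/def2-TZVP, 12.0 kcal/mol. Of its class 279 steps are computed alike: for them that move has a median of +5.2 kcal/mol, and eight of ten lie between +3.7 kcal/mol and +6.3 kcal/mol: this step lies inside that span. What to allow for on a next step of this class computed alike: 1.5 kcal/mol around the barrier at B3LYP-D3(BJ)/def2-SVP with the class's median added, as in eight of ten or more of these steps. For this step the sum is 11.2 kcal/mol and the barrier at B3LYP-D3(BJ)/def2-TZVP 12.0 kcal/mol: 0.8 kcal/mol apart, within the allowance; taken as it is, the barrier at B3LYP-D3(BJ)/def2-SVP misses that at B3LYP-D3(BJ)/def2-TZVP by 6.0 kcal/mol; this step is itself among the 279 steps counted.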